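`CC[CH2:2][C:4]1([N+:1](=[O:8])[O-:5])CCCCC1`

Let us begin with the groups on the board. The molecule has a six-membered ring, and one ring carbon holds both a nitro group and a propyl chain. That carbon is C4. Next to it in the chain stands C2, a methylene carbon that carries H2 and an ethyl end. The nitro group is bound to C4 through N1, and its two oxygens are O5, drawn with the negative charge, and O8, drawn with the double bond.

Here is the step as drawn: `CC[CH2:2][C:4]1([N+:1](=[O:8])[O-:5])CCCCC1>>CC[CH:2]=[C:4]1CCCCC1.[N:1](=[O:8])[OH:5]`. The step drawn here, read from left to right, is a five-centre loss of nitrous acid from a nitroalkane.

Comparing the two sides, we count two bonds that break, H2-C2 and C4-N1, and one that forms, H2-O5. C2-C4 rises to a double bond. Now the open questions. Does H2 leave C2 and arrive at O5 in one motion? Where does C4-N1 stand meanwhile? Is there an intermediate on the way, or only one saddle point? What becomes of the charge on H2 and on N1?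

For the bookkeeping on bonds and atoms, bond orders are Wiberg bond orders in the IAO basis and charges are IAO charges, at B3LYP-D3(BJ)/def2-SVP. We start from an H2-C2 distance of 1.10 Å at the reactant end of the path and a C4-N1 distance of 1.54 Å. The optimised saddle point has lengths of 1.28 Å for H2-O5 and 1.35 Å for H2-C2 and 2.30 Å for C4-N1 at the transition state.

How far has each bond come? H2-O5 has made 52% of its change in bond order, H2-C2 has made 57% of its change in bond order, and C4-N1 has made 78% of its change in bond order. At the transition state, C4-N1 is further along than H2-O5. For the two breaking bonds, the bond order of C4-N1 at the transition state, 0.18, is smaller than that of H2-C2, 0.42. What about the motion of H2 between its two partners? Along the path H2-C2 and H2-O5 change together.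

Now the charges, with each atom at both points. H2 goes from a charge of 0.13 e on H2 at the reactant end of the path to a charge of 0.28 e on H2 at the transition state. N1 goes from a charge of 0.54 e on N1 at the reactant end of the path to a charge of 0.26 e on N1 at the transition state.

What does the whole route look like? The path has a single stage. And where between reactant and product do we stand at the top? The transition state is late.

That leaves the energy. From here on, energies are given in electronic energy at ωB97M-V/def2-TZVP//B3LYP-D3(BJ)/def2-SVP in the gas phase and a barrier is counted from the reactant at its lowest located minimum, unless something else is named. How high is the climb? In the calculation it comes out as a 45.4 kcal/mol barrier in electronic energy above the reactant at its lowest located minimum at ωB97M-V/def2-TZVP//B3LYP-D3(BJ)/def2-SVP in the gas phase. And where does the step end? The calculation closes it with a reaction energy of 22.0 kcal/mol in electronic energy between the separate, relaxed molecules of the two sides at ωB97M-V/def2-TZVP//B3LYP-D3(BJ)/def2-SVP in the gas phase.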